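We begin with the ring of six atoms in which the bonds change, and to see it we write the whole step on the board: `Br/[CH:8]=[CH:2]/[CH:4]=[CH2:9].O=C/[CH:6]=[CH:7]/c1ccco1>>O=C[C@@H:6]1[CH2:9][CH:4]=[CH:2][C@@H:8](Br)[C@H:7]1c1ccco1`. As drawn, from left to right, this step is a Diels-Alder reaction. Going round the ring from the methylene end C9, we pass C4, then C2, then C8, which carries the bromine, then C7, which carries the furan ring, then C6, which carries the formyl group, and so back to C9. C9-C6 forms, and C8-C7 forms. C4-C2 rises to a double bond. C9-C4 drops to a single bond, C2-C8 drops to a single bond, and C6-C7 drops to a single bond. The product side shows a six-membered carbon ring with the formyl group on C6, the furan ring on C7 and the bromine on C8. The transition state we are looking at is exo, with the formyl group s-cis to the reacting C6-C7 double bond.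

Now, how high is the barrier at this one saddle point? Which kind of energy do we quote, and from where do we count? We fix a convention before we write anything down: what follows is electronic energy at ωB97M-V/def2-TZVP on geometries from B3LYP-D3(BJ)/def2-SVP in the gas phase wherever nothing else is named, with each barrier counted from the separated molecules. On that footing the calculation assigns this saddle point a barrier in electronic energy above the separated molecules at ωB97M-V/def2-TZVP//B3LYP-D3(BJ)/def2-SVP in the gas phase that comes to 18.0 kcal/mol.

Let us walk through the kinds of energy from there, keeping the same zero. What happens once the vibrations enter? Next on the board goes a barrier in electronic energy with zero-point energy above the separated molecules at ωB97M-V/def2-TZVP//B3LYP-D3(BJ)/def2-SVP in the gas phase that comes to 19.7 kcal/mol. Beside it we write a barrier in enthalpy above the separated molecules at ωB97M-V/def2-TZVP//B3LYP-D3(BJ)/def2-SVP in the gas phase that comes to 18.9 kcal/mol.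

The next quantity on the board is the one that enters the rate constant of transition state theory, the reversible work at fixed temperature and pressure of carrying the reacting molecules up to the transition state. Our entry for it is a barrier in free energy (harmonic, 1 atm) above the separated molecules at ωB97M-V/def2-TZVP//B3LYP-D3(BJ)/def2-SVP in the gas phase that comes to 33.5 kcal/mol. With the low modes handled after Grimme, we have a barrier in free energy (low modes after Grimme, 1 atm) above the separated molecules at ωB97M-V/def2-TZVP//B3LYP-D3(BJ)/def2-SVP in the gas phase that comes to 34.2 kcal/mol. Then comes the standard state, and the harmonic entry becomes a barrier in free energy (harmonic, 1 M) above the separated molecules at ωB97M-V/def2-TZVP//B3LYP-D3(BJ)/def2-SVP in the gas phase that comes to 31.6 kcal/mol. Its partner with the Grimme treatment is a barrier in free energy (low modes after Grimme, 1 M) above the separated molecules at ωB97M-V/def2-TZVP//B3LYP-D3(BJ)/def2-SVP in the gas phase that comes to 32.3 kcal/mol.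

Where else can the count start? The two partners also form a complex, and that minimum at the reactant end of the path is a zero of its own. From there we write a barrier in electronic energy above the complex of the two partners at ωB97M-V/def2-TZVP//B3LYP-D3(BJ)/def2-SVP in the gas phase that comes to 20.1 kcal/mol. The free-energy entry from that same complex is a barrier in free energy (harmonic, 1 M) above the complex of the two partners at ωB97M-V/def2-TZVP//B3LYP-D3(BJ)/def2-SVP in the gas phase that comes to 24.4 kcal/mol.

How far apart do the two zeros lie? Counted from the complex of the two partners the barrier in electronic energy at B3LYP-D3(BJ)/def2-SVP in the gas phase is 5.1 kcal/mol higher than counted from the separated molecules. One caution: in a basis of this size each partner borrows the other's basis functions once the two are close, which lowers the complex and the transition state by a few kcal/mol against the separated molecules (basis-set superposition).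

Where does the step lead? The step has a -37.8 kcal/mol reaction energy in electronic energy between the minima at the two ends of the path at ωB97M-V/def2-TZVP//B3LYP-D3(BJ)/def2-SVP in the gas phase. The path shows a -31.0 kcal/mol reaction energy in electronic energy between the minima at the two ends of the path at B3LYP-D3(BJ)/def2-SVP in the gas phase.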